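The forecaster could see the drawn structures, the bonds that change, the level of theory and the medium, and no number of the calculation. The open-chain aldehyde `CC(C)CC(C)(N)C=O` becomes the cyclobutanol `CC1(C)CC(C)(N)C1O`, written with labels as `CC(N)(C[CH:2](C)C)[CH:6]=[O:5]>>CC1(N)C[C:2](C)(C)[CH:6]1[OH:5]`. C2 is the tertiary carbon that bears two methyl groups and H2. C6 is the aldehyde carbon, doubly bonded to O5 and attached to the quaternary carbon that carries a methyl group and the amino group. One methylene group links that quaternary carbon to C2, so a four-membered carbon ring results when C2-C6 forms. In the same step C2-H2 breaks, O5-H2 forms, and C6-O5 drops to a single bond.

The forecaster pictured a tight arrangement of C2, H2, O5 and C6, in which the hydrogen would be squeezed between the carbon it leaves and the oxygen it joins. The forecaster judged such a transfer to be poorly allowed electronically, and it reasoned that neither the methyl groups nor the amino group would stabilise the bridging hydrogen. A very high barrier was therefore expected. The forecaster reasoned that the new carbon-carbon bond would have to be substantially made for the oxygen to accept the hydrogen. The saddle point was accordingly expected to lie late. There the two carbons should already stand close, and the bond from oxygen to hydrogen should be largely made though still stretched.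

The geometry comes first. The optimised saddle point, where the reacting atoms form a ring of four atoms, has a C2-C6 distance of 1.91 Å at the transition state, against a C2-C6 distance of 1.57 Å at the product end of the path. On this separation of the two carbons, the blind forecast of 2.05 Å for C2-C6 at the transition state was 0.14 Å too long, which counts as a hit. The migrating hydrogen stands between its two partners, with a C2-H2 distance of 1.51 Å and an O5-H2 distance of 1.33 Å. The forecast of 1.30 Å for O5-H2 was 0.03 Å too short, which counts as a hit.

The height of the saddle point is the next question, and a convention is needed for it: what follows is electronic energy at M06-2X/def2-TZVP on geometries from B3LYP-D3(BJ)/def2-SVP in the gas phase wherever nothing else is named, with each barrier counted from the minimum at the reactant end of the path. The climb comes out as an 82.7 kcal/mol barrier in electronic energy above the minimum at the reactant end of the path at B3LYP-D3(BJ)/def2-SVP in the gas phase. A second functional on the same geometries gives an 82.1 kcal/mol barrier in electronic energy above the minimum at the reactant end of the path at ωB97M-V/def2-TZVP//B3LYP-D3(BJ)/def2-SVP in the gas phase. The calculation finally yields an 82.2 kcal/mol barrier in electronic energy above the minimum at the reactant end of the path at M06-2X/def2-TZVP//B3LYP-D3(BJ)/def2-SVP in the gas phase. Regarding the height, the blind forecast of 68.0 kcal/mol for the barrier in electronic energy above the minimum at the reactant end of the path at M06-2X/def2-TZVP//B3LYP-D3(BJ)/def2-SVP in the gas phase was 14.2 kcal/mol too low.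

What remains is the place of the saddle point along the path, which is read from bond orders; by bond order is meant the Wiberg bond order in the IAO basis, by charge the IAO charge, at B3LYP-D3(BJ)/def2-SVP. For the carbon-carbon bond, C2-C6 has made 52% of its change in bond order at the transition state. For the two bonds to hydrogen, O5-H2 has made 31% of its change in bond order, and C2-H2 has made 80% of its change in bond order. By this measure, O5-H2 is less far along than the largely made bond that the forecaster expected. Over these bonds, the three forming and breaking bonds have made 54% of their change in bond order on average. As to the position, the blind forecast that the transition state would be late does not hold: this is a central transition state.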